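`CC(C)(C)[S@:5](=[O:1])[S:2][CH2:9]c1cc(F)cc(F)c1>>CC(C)(C)[S:5][OH:1].Fc1cc(F)cc([CH:9]=[S:2])c1`

`CC(=O)OC[CH2:9][S:2][S@:5](C(C)(C)C)=[O:1]>>CC(=O)OC[CH:9]=[S:2].CC(C)(C)[S:5][OH:1]`

Read from left to right, both reactions drawn here are of one class: each is a syn elimination of a thiosulfinate over five centres, giving a thiocarbonyl compound and a sulfenic acid.

What stays the same in both reactions is the sulfinyl end and the whole set of reacting atoms. In each thiosulfinate, S5 carries a tert-butyl group and is drawn with a double bond to O1; S5 is joined to S2, and S2 to C9, a carbon with two hydrogens, one of them H9. The new bond is H9-O1; H9-C9 and S2-S5 break. C9-S2 rises to a double bond, and S5-O1 drops to a single bond. At the transition state the reacting atoms form a ring of five atoms: H9, O1, S5, S2 and C9.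

The one group that is changed stands directly on C9, an atom that gives up H9 and ends in a double bond to S2. In the 3,5-difluorophenyl member that group is a phenyl ring with two fluorine atoms, each meta to C9. In the acetoxymethyl member it is a methylene carbon bearing the oxygen of an acetate ester. Neither group holds a bond that forms or breaks. The products of each reaction are the sulfenic acid, identical for the two members, with the former H9 now on O1 and O1 on S5, and a thioaldehyde in which C9 keeps the changed group and its remaining hydrogen.

No structure is optimised anew for the other kind of energy: geometries and harmonic frequencies are those of B3LYP-D3(BJ)/def2-SVP; the zero of both barriers is the reactant at its lowest located minimum; two barriers that lie 1.0 kcal/mol or less apart count as too close to call; the numbers compared are barriers at B3LYP-D3(BJ)/def2-SVP in the gas phase; the zero-point-corrected energy is the electronic energy plus the zero-point energy of the harmonic vibrations.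

In electronic energy the barrier is 14.5 kcal/mol for the 3,5-difluorophenyl member and 18.9 kcal/mol for the acetoxymethyl member; between the two lies a gap of 4.4 kcal/mol, the 3,5-difluorophenyl member being the lower.

For the 3,5-difluorophenyl member the barrier in the zero-point-corrected energy is 11.0 kcal/mol, for the acetoxymethyl member it is 15.2 kcal/mol, a gap of 4.2 kcal/mol with the 3,5-difluorophenyl member as the lower.

Going from electronic energy to the zero-point-corrected energy, the barrier of the 3,5-difluorophenyl member moves by -3.5 kcal/mol, that of the acetoxymethyl member by -3.7 kcal/mol; the gap between the two, counted as the acetoxymethyl member's barrier less the 3,5-difluorophenyl member's, changes from +4.4 kcal/mol to +4.2 kcal/mol, by 0.2 kcal/mol.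

For the 79 pairs counted in this class, which 61 reactions make up, the median size of a barrier's move is 3.5 kcal/mol, that of a gap's move 0.1 kcal/mol; 0.2 kcal/mol or less is the move of eight gaps in ten; 40 of the pairs have a gap that is called in electronic energy: in the zero-point-corrected energy the order is kept in 38 of these, turned round in none and too close to call in 2; this pair is one of those counted.

Where a further pair of the class comes in, carry the gap over from electronic energy to the zero-point-corrected energy unchanged and allow 0.2 kcal/mol, which covers eight cases of ten; a barrier by itself moves by 3.5 kcal/mol in the median, at least twice as far as a gap (0.1 kcal/mol); these numbers are on the change of the kind of energy alone, not on how true the harmonic treatment is.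

The gap of this pair moves by 0.2 kcal/mol, which lies within the 0.2 kcal/mol that covers eight cases of ten; and the order stands: the lower barrier is the 3,5-difluorophenyl member's in electronic energy and in the zero-point-corrected energy.

How often such an estimate holds was counted on some computed cases of the class; for further cases it may hold less often.

A basis as small as def2-SVP describes oxidised sulfur poorly. The electronic barriers are better taken from ωB97M-V/def2-TZVP, which on the same geometries gives 23.9 kcal/mol for the 3,5-difluorophenyl member and 27.5 kcal/mol for the acetoxymethyl member.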